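Start with what the drawing itself allows. The starting structure, `COC1=CC(=O)[C@H]1Cl`, is a four-membered ring with a carbonyl group in it. With labels it reads `CO[C:1]1=[CH:6][C:7](=O)[C@H:5]1Cl`. C1 carries a methoxy group, C7 carries the carbonyl oxygen, C6 bears one hydrogen, and C5 carries a chlorine and a hydrogen. The second path starts from `CO[C:1]1=[CH:6][C:7](=O)[C@@H:5]1Cl`, the same ring with C5 drawn the other way round. The two starting structures are mirror images, and either enantiomer can take either path.

What has to be known next is which bonds change. C7-C5 breaks. C1-C5 rises to a double bond. C6-C1 drops to a single bond, and C7-C6 rises to a double bond in the ketene end. Both paths change the same bonds. Where do they part, then? They part at the product, the Z-alkene `CO/C(C=C=O)=C\Cl` or the E-alkene `CO/C(C=C=O)=C/Cl`. In the Z-alkene the chlorine stands on the side of the methoxy group, and in the E-alkene on the side of the ketene chain.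

What could be foreseen from the structures alone? The forecaster reasoned that the break at C7-C5 would let C5 rotate in one of two senses. It expected the chlorine to swing outward on the way to the Z-alkene and inward on the way to the E-alkene. The forecaster thought that the lone pairs of the chlorine would make it a donor toward the breaking bond. It expected an outward swing to keep that filled orbital clear of the new pi system. It reasoned that an inward swing would push the lone pair into the occupied system and bring the chlorine close to C7 and its oxygen. The forecaster expected that the Z-alkene path would have the lower barrier, and it guessed a size for the gap.

Energies are needed now. Barriers are counted from the reactant at its lowest located minimum; unless something else is named they are given in electronic energy, in the gas phase, at ωB97M-V/def2-TZVP//B3LYP-D3(BJ)/def2-SVP. Next, the order of the two barriers. The blind forecast that the Z-alkene path would have the lower barrier holds: the barrier in electronic energy above the reactant at its lowest located minimum at ωB97M-V/def2-TZVP//B3LYP-D3(BJ)/def2-SVP in the gas phase on the Z-alkene path, 25.5 kcal/mol, is lower than that on the E-alkene path, 32.8 kcal/mol. And the width of the gap? The blind forecast of 5.0 kcal/mol for the gap by which the Z-alkene path would lie below the other, both barriers taken in electronic energy above the reactant at its lowest located minimum at ωB97M-V/def2-TZVP//B3LYP-D3(BJ)/def2-SVP in the gas phase, came out 2.3 kcal/mol too small.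

The distance between the two saddle points deserves a plain statement of its own. The barrier in electronic energy above the reactant at its lowest located minimum at ωB97M-V/def2-TZVP//B3LYP-D3(BJ)/def2-SVP in the gas phase of the E-alkene path lies 7.3 kcal/mol above that of the Z-alkene path. Between the two, the Z-alkene path is favoured over the E-alkene path, of the paths computed.

What sets the two transition states apart? The bond to look at is C7-C5, the one that breaks. How long is it at each saddle point? C7-C5 at the Z-alkene transition state, 2.16 Å, is shorter than that bond at the E-alkene transition state, 2.20 Å. A length is one measure, and the bond order is the other. By bond order is meant the Wiberg bond order in the IAO basis, at B3LYP-D3(BJ)/def2-SVP. How far has the bond come on each path? The share of its change in bond order that C7-C5 has made at the Z-alkene transition state, 61%, and that at the E-alkene transition state, 63%, are about the same. Where do the two saddle points stand on the way from reactant to product? The transition state is late in both paths.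

A careful reader still has two questions. Do the two products differ in energy as well? The reaction energy in electronic energy between the separate, relaxed molecules of the two sides at ωB97M-V/def2-TZVP//B3LYP-D3(BJ)/def2-SVP in the gas phase on the Z-alkene path, 8.2 kcal/mol, is higher than that on the E-alkene path, 3.2 kcal/mol. And what do the barriers come to at the level used for the geometries? The barrier in electronic energy above the reactant at its lowest located minimum at B3LYP-D3(BJ)/def2-SVP in the gas phase on the E-alkene path, 29.8 kcal/mol, is higher than that on the Z-alkene path, 22.1 kcal/mol.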